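`O=C(C(F)(F)F)[C:6]#[N+:1][S-:5].CO[C@@H](C)[CH:8]=[O:4]`

Which bonds have to be made and broken between the atoms C6, N1, S5, O4 and C8 in `O=C(C(F)(F)F)[C:6]#[N+:1][S-:5].CO[C@@H](C)[CH:8]=[O:4]>>CO[C@@H](C)[C@@H:8]1[S:5][N:1]=[C:6](C(=O)C(F)(F)F)[O:4]1`? The step drawn here, read from left to right, is a 1,3-dipolar cycloaddition of a nitrile sulfide to a carbonyl group.

What are the two molecules on the left? `O=C([C:6]#[N+:1][S-:5])C(F)(F)F` is the nitrile sulfide. Its reacting chain runs from S5, with a formal minus charge, to N1, with a formal plus charge, and on by a triple bond to C6. C6 carries a carbonyl group, and the carbon of that group bears a trifluoromethyl group. `CO[C@@H](C)[CH:8]=[O:4]` is an aldehyde. C8 is double bonded to O4 and carries one hydrogen and a carbon that bears a methoxy group, a methyl group and a hydrogen, with its configuration drawn.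

Which bonds are new on the right? Two bonds form: C6-O4 joins the nitrile carbon to the aldehyde oxygen, and S5-C8 joins the sulfur to the aldehyde carbon.

Which bonds are gone? No pair of bonded atoms comes apart. O4-C8 drops to a single bond, and C6-N1, triple on the left, is drawn double on the right.

What is the product? `CO[C@@H](C)[C@H:8]1[O:4][C:6](C(=O)C(F)(F)F)=[N:1][S:5]1` holds a five-membered ring of C8, S5, N1, C6 and O4, and neither N1 nor S5 bears a formal charge in it.

What sits at the reacting atoms on that side? C8 has four different neighbours: O4, S5, a hydrogen and the carbon with the methoxy group. It is drawn with a defined configuration, and the product as drawn has two stereocentres. C6 has three neighbours: O4, N1 and the carbonyl carbon.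

Each reaction energy is taken between the separate, relaxed molecules of the two sides; the two levels differ in how the energy is computed, not in the structures: the geometries are those of B3LYP-D3(BJ)/def2-SVP; the comparison is of electronic energies in the gas phase.

The reaction energy of this step is -37.1 kcal/mol at B3LYP-D3(BJ)/def2-SVP, -46.9 kcal/mol at ωB97M-V/def2-TZVP: the reaction energy shifts by -9.8 kcal/mol.

Over 63 counted steps of this class, the shift has a median of -8.3 kcal/mol, eight of ten from -10.0 kcal/mol to -6.9 kcal/mol; among those counted, this step lies inside that span.

For a further step in this class, take 8.3 kcal/mol off the value at B3LYP-D3(BJ)/def2-SVP, and the result estimates that step's reaction energy at ωB97M-V/def2-TZVP, give or take 1.7 kcal/mol (how far that span reaches from its median); what the margin covers is the shift's spread among the counted steps, not the error of either level.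

For this step the rule yields -37.1 kcal/mol less 8.3 kcal/mol, that is -45.4 kcal/mol; at ωB97M-V/def2-TZVP the calculation gives -46.9 kcal/mol, a gap of 1.5 kcal/mol, inside the margin.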